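`COC[C:8](COC)=[S+:6][O-:7].FC(F)(F)[C:3]#[C:1]C(F)(F)F`

Start with the ring: five reacting atoms, C8, S6, O7, C1 and C3, in the step as drawn, `COC[C:8](COC)=[S+:6][O-:7].FC(F)(F)[C:3]#[C:1]C(F)(F)F>>COC[C:8]1(COC)[S:6][O:7][C:1](C(F)(F)F)=[C:3]1C(F)(F)F`. As drawn, from left to right, this step is a 1,3-dipolar cycloaddition of a sulfine (a thiocarbonyl oxide) to an alkyne. Reading the structures: the sulfine has two methoxymethyl groups on C8, S6 is bonded to C8 and to O7, S6 carries the formal positive charge and O7 the formal negative one. The alkyne has a trifluoromethyl group on C1 and another on C3. C8-C3 is a new bond, and O7-C1 is a new bond. C8-S6 drops to a single bond, and C3-C1 goes from triple to double as drawn. S6 and O7 stay joined on both sides of the arrow, and the formal charges are gone on the right. The product is a ring of five atoms: sulfur, oxygen and three carbons.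

Two questions for later me. How high is the saddle point of this step? And when I write "the barrier", which number do I mean, given that one saddle point can be quoted several ways?

Convention for these notes: energies are given in electronic energy at ωB97M-V/def2-TZVP//B3LYP-D3(BJ)/def2-SVP in the gas phase, unless something else is named, and a barrier is counted from the separated molecules. The calculation gives a barrier of 12.2 kcal/mol in electronic energy above the separated molecules at ωB97M-V/def2-TZVP//B3LYP-D3(BJ)/def2-SVP in the gas phase. Moving along the kinds of energy, zero-point energy comes next, and this step has a barrier of 13.2 kcal/mol in electronic energy with zero-point energy above the separated molecules at ωB97M-V/def2-TZVP//B3LYP-D3(BJ)/def2-SVP in the gas phase. Going from electronic energy to electronic energy with zero-point energy at B3LYP-D3(BJ)/def2-SVP in the gas phase moves the barrier, counted from the separated molecules, by 1.0 kcal/mol, which counts as about the same. Enthalpy is the next kind, with a barrier of 12.7 kcal/mol in enthalpy above the separated molecules at ωB97M-V/def2-TZVP//B3LYP-D3(BJ)/def2-SVP in the gas phase. Then comes free energy, harmonic treatment, and the saddle point stands at a barrier of 27.8 kcal/mol in free energy (harmonic, 1 atm) above the separated molecules at ωB97M-V/def2-TZVP//B3LYP-D3(BJ)/def2-SVP in the gas phase. Going from electronic energy to free energy (harmonic, 1 atm) at B3LYP-D3(BJ)/def2-SVP in the gas phase raises the barrier, counted from the separated molecules, by 15.5 kcal/mol. Now the treatment of low modes: the same saddle point has a barrier of 27.9 kcal/mol in free energy (low modes after Grimme, 1 atm) above the separated molecules at ωB97M-V/def2-TZVP//B3LYP-D3(BJ)/def2-SVP in the gas phase.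

That leaves the standard state. The standard state is the reference concentration at which a free energy is stated, and for dissolved species that reference is unit molarity, whereas for gases it is a fixed pressure. On the molar reference, the harmonic treatment gives a barrier of 25.9 kcal/mol in free energy (harmonic, 1 M) above the separated molecules at ωB97M-V/def2-TZVP//B3LYP-D3(BJ)/def2-SVP in the gas phase. With low modes after Grimme, that reference gives a barrier of 26.0 kcal/mol in free energy (low modes after Grimme, 1 M) above the separated molecules at ωB97M-V/def2-TZVP//B3LYP-D3(BJ)/def2-SVP in the gas phase.

Now where the step leads, to the ring on the right. The step has a reaction energy in electronic energy between the minima at the two ends of the path at B3LYP-D3(BJ)/def2-SVP in the gas phase that comes to -61.8 kcal/mol. It also has a reaction energy in electronic energy between the minima at the two ends of the path at ωB97M-V/def2-TZVP//B3LYP-D3(BJ)/def2-SVP in the gas phase that comes to -53.2 kcal/mol.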